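`O=C[c:7]1[cH:6][cH:2]o[cH:5]1.C1CC1[CH:4]=[O:3]`

Six atoms make up the ring in which the bonds change: C5, C7, C6 and C2 of a furan, and C4 and O3 of an aldehyde. The whole reaction, with those atoms labelled, is `O=C[c:7]1[cH:6][cH:2]o[cH:5]1.C1CC1[CH:4]=[O:3]>>O=C[C:7]1=[CH:6][C@H:2]2O[C@@H:5]1[C@@H:4](C1CC1)[O:3]2`.

The furan is `O=C[c:7]1[cH:6][cH:2]o[cH:5]1`. Its ring holds one oxygen and four carbons. C2 and C5 are the two carbons bonded to the ring oxygen, and each carries a hydrogen. C6 is bonded to C2 and also carries a hydrogen. C7 sits between C6 and C5, and it is the one ring carbon with a substituent, a formyl group. The carbon-oxygen double bond of that formyl group stays as drawn through the whole reaction.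

The aldehyde is cyclopropanecarbaldehyde, `C1CC1[CH:4]=[O:3]`. Its carbonyl carbon, C4, carries a hydrogen and a cyclopropyl ring, and its carbonyl oxygen is O3.

Two bonds form in this step. C5-C4 forms, joining a furan carbon to the aldehyde carbon, and C2-O3 forms, joining the opposite furan carbon to the aldehyde oxygen. Inside the furan, C5-C7 drops to a single bond, C6-C2 drops to a single bond, and C7-C6 rises to a double bond. In the aldehyde, C4-O3 drops to a single bond.

The product, `O=C[C:7]1=[CH:6][C@@H:2]2[O:3][C@H:4](C3CC3)[C@H:5]1O2`, is a bridged bicycle with C2 and C5 as its two bridgeheads. Three bridges link them: the old furan oxygen alone, the pair C6 and C7 with their double bond, and the pair O3 and C4. The formyl group stays on C7, a carbon of the ring double bond and a neighbour of C5. The cyclopropyl ring stays on C4, which is the other neighbour of C5 and is bonded to O3. C2 now carries two oxygens, the old furan oxygen and O3, along with its hydrogen.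

As drawn, this reaction is a hetero-Diels-Alder reaction of a diene with a heterodienophile; a card of that class is counted over 33 such reactions that we have computed ourselves, each with a path that joins its two ends; all of them are computed here along the path that takes the endo approach, and pair a furan with an aliphatic aldehyde. A barrier counts from the separated molecules; all energies are electronic, at ωB97M-V/def2-TZVP//B3LYP-D3(BJ)/def2-SVP in the gas phase. The card's barriers have a median of 26.1 kcal/mol; eight of ten lie between 14.3 kcal/mol and 28.6 kcal/mol. How far such an estimate carries, the members show: left out in turn and given the median of the others, they are missed by 4.6 kcal/mol on the mean; for 42% of them the estimate lies within two kcal/mol. For this reaction the estimate, the median of the other members, is 26.1 kcal/mol. The calculation gives a barrier of 29.0 kcal/mol. Among the card's barriers this one lies over the upper end of the span that holds eight of ten. The estimate is 2.9 kcal/mol too low; this miss is smaller than the card's mean error, 4.6 kcal/mol. At the saddle point, C5-C4: between 1.83 Å and 1.95 Å in eight of ten of the card's reactions, 1.88 Å by the card's estimate, 1.87 Å in the calculation; C2-O3: between 1.90 Å and 2.07 Å in eight of ten of the card's reactions, 1.97 Å by the card's estimate, 1.98 Å in the calculation. Judged by how far the bond changes have come, the transition state is central.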